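The bonds at issue are read off this drawing: `c1c(O)cc2c(c(cc(=O)o2)/C=C/c2[c:8]c(OC[CH:7]=[CH2:6])cc(O)c2)c1>>c1c(O)cc2OC[C@@H:7]([c:8]2c1/C=C/c1c2c(cc(cc2)O)oc(=O)c1)[CH2:6]`. One bond has to form, C7-C8, and no bond is drawn as breaking. C6-C7 turns into a single bond. Read left to right, the step is a five-membered ring closure by an aryl radical on an allyl group.

What sits on the reacting atoms? C8 is a ring carbon drawn as the radical centre and bearing no hydrogen, flanked by the carbon with the ether oxygen and by the carbon with the alkene link to the fused ring system. C7 carries C6 and the methylene group bonded to the ether oxygen. In the product, C7 is a ring member, and C6 is a methylene carbon outside the ring, drawn as a radical carbon.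

What has to be known about the transition state? How far apart are C7 and C8 there? The optimised structure shows a C7-C8 distance of 2.28 Å in the transition structure, and the new bond stands at C7-C8 at 1.53 Å at the path's end. How far has C6-C7 changed in that same structure? Set side by side, the three structures have C6-C7 measuring 1.32 Å at the reactant end, C6-C7 at 1.35 Å at the transition state and C6-C7 at 1.48 Å at the end of the path.

Now the energy: how high is the barrier to this structure? The scale is gas-phase electronic energy, from the minimum on the reactant side. Behind both energies and geometries stands a neural network potential named OrbMol v2. The calculation yields a 2.2 kcal/mol barrier. And where does the step lie overall? It comes with a -31.5 kcal/mol reaction energy, from start to end of the path. One starting conformer underlies the barrier. The potential was fitted to ωB97M-V in def2-TZVPD.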